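Take the drawing `C1C(C)(c2cc(-n3c4[n:7]cc(C(=O)O)cc4nc3C(F)(F)F)c(cc2C(C)(C1)C)C)C.[Br:9][CH2:2]C=C>>FC(F)(F)c1nc2c([n+:7]([CH2:2]C=C)cc(C(O)=O)c2)n1-c1c(cc2C(C)(CCC(c2c1)(C)C)C)C.[Br-:9]`: N7 stands in a six-membered ring fused to a five-membered ring. One neighbour of N7 is a ring carbon bearing hydrogen, and the next carbon round carries the carboxylic acid group. The other neighbour of N7 is a fusion carbon, bonded to the ring nitrogen that holds the aryl group. That aryl group carries a methyl group and a fused six-membered ring with four methyl groups. The trifluoromethyl group stands on the five-membered ring, on the carbon beside that same ring nitrogen. On the other partner, C2 is a methylene carbon bonded to Br9 and to the vinyl group.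

As drawn, the step is a displacement of halide from an alkyl halide by the ring nitrogen of a pyridine-type ring. N7-C2 forms, C2-Br9 breaks, and the product has a positive charge on N7 beside a bromide ion.

Some questions come out of this drawing. How long are the two bonds at the transition state? Do N7, C2 and Br9 stand in a line there? Which partner gives up charge?

The transition state shows 1.93 Å for N7-C2 and 2.66 Å for C2-Br9 at the saddle. Set beside these are a C2-Br9 distance of 1.97 Å at the path's reactant end and an N7-C2 distance of 1.50 Å in the path's last minimum. The computed structure shows N7-C2-Br9 at 167° in the transition structure.

For the bonds themselves, GFN2-xTB gave charges and Wiberg bond orders. What share of each bond is present at the transition state? The computation gives N7-C2 with a bond order of 0.39 at the transition state and C2-Br9 with a bond order of 0.37. Between the two partners, the substrate has given up charge at the transition state, and the allyl bromide has taken up charge at the saddle point.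

How high is the climb to this saddle point? A neural network potential named OrbMol v2 produced both energies and geometries. For the energy, gas-phase electronic energy is meant, counted from the two partners' complex, except where stated. This step carries a barrier that comes to 33.4 kcal/mol. The path started from a single initial conformer. The potential approximates ωB97M-V in def2-TZVPD.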